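`Clc1ccc[n:4]c1.C[C:7](=[O:9])[O:6][OH:5]`

Groups at the reacting atoms come first. N4 is the ring nitrogen of `Clc1ccc[n:4]c1`: both ring carbons beside it carry hydrogen, and the chlorine stands on the ring carbon that adjoins one of those two. O5 is the terminal oxygen of the peroxy unit in `C[C:7](=[O:9])[O:6][OH:5]`, which is peracetic acid: O5 carries H5 and is bonded to O6, and O6 sits on the carbonyl carbon C7, which also bears a methyl group and the double-bonded O9.

The whole step as drawn: `Clc1ccc[n:4]c1.C[C:7](=[O:9])[O:6][OH:5]>>Clc1ccc[n+:4]([O-:5])c1.C[C:7]([OH:9])=[O:6]`.

As drawn, from left to right, this step is an oxidation of a pyridine at nitrogen to its N-oxide by a peracid.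

The right-hand side has two molecules. The first is `Clc1ccc[n+:4]([O-:5])c1`, the ring with O5 now on N4, drawn with a formal plus charge on N4 and a formal minus charge on O5. The second is `C[C:7]([OH:9])=[O:6]`, acetic acid, with the former H5 now on O9. N4-O5 and H5-O9 are the two new bonds. O5-H5 and O5-O6 are the two that are gone. O5 passes from O6 to N4, and H5 passes from O5 to O9. O6-C7 rises to a double bond and C7-O9 drops to a single bond: the carbonyl oxygen of the peracid is O9, and the carbonyl oxygen of acetic acid is O6.

All energies are electronic energies in the gas phase; only the level of the energy changes: the geometries are those of B3LYP-D3(BJ)/def2-SVP; reaction energies are differences between the separate, relaxed molecules of the two sides. From B3LYP-D3(BJ)/def2-SVP to B3LYP-D3(BJ)/def2-TZVP this step's reaction energy goes from -24.5 kcal/mol to -23.6 kcal/mol; that is a shift of +0.9 kcal/mol. Among the 58 steps counted for this class, the same change of level shifts the reaction energy by +0.9 kcal/mol in the median, by +0.8 kcal/mol to +1.5 kcal/mol in eight of ten; this step, one of those counted, lies inside that span. On a further step of the class, the class's rule gives its reaction energy at B3LYP-D3(BJ)/def2-TZVP as the one at B3LYP-D3(BJ)/def2-SVP plus 0.9 kcal/mol, usually to within 0.6 kcal/mol, that span's farthest reach from its median; the margin tells how well the one level can stand in for the other in this class, not how accurate either is. On this step -24.5 kcal/mol plus 0.9 kcal/mol gives -23.6 kcal/mol, which is the value computed at B3LYP-D3(BJ)/def2-TZVP to the tenth.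

How often such an estimate holds was counted on some computed cases of the class; for further cases it may hold less often.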